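What the forecaster could see: the structures, the bonds that change, the level, the medium and what was asked. What it could not see: any number from the calculation. The step as drawn is `C[C:8]1=[CH:3][C@@H:6]2[N:7]=[N:2][C@@:10]1(CO)[N:4]=[N:5]2>>C[c:8]1[c:10](CO)[n:2][n:7][cH:6][cH:3]1.[N:5]#[N:4]`.

The step drawn here, read from left to right, is a retro-Diels-Alder loss of dinitrogen from the bicyclic adduct of an azine and an alkyne.

Reading the labels, C10 and C6 are the bridgeheads. C10 bears the hydroxymethyl group, C6 bears one hydrogen, and C8, bonded to C10, bears the methyl group. Three links of two atoms each tie the bridgeheads to each other: N4-N5, C8-C3 and N7-N2, all drawn double. C10-N4 and N5-C6 break, N4 and N5 leave as `N#N`, and the remaining ring ends up as `Cc1ccnnc1CO`.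

The forecaster reasoned that the driving force would be enormous. It thought that the two bridgehead carbons would end up as aromatic carbons, and it thought that a very stable diatomic would be released. It argued that the lone pairs on the bridge nitrogens would push electron density into the breaking bonds. The forecaster expected a small barrier and an early transition state. The two breaking bonds were expected to be stretched from their starting lengths. The forecaster reasoned that the more substituted carbon C10 should stabilize developing radical or cationic character better than C6. It expected C10-N4 to be the longer of the two at the transition state, with N5-C6 lagging slightly. It judged that the gap should be small because the gain would be shared across the whole ring.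

Now the calculation. The setting, unless another is named: electronic energy, ωB97M-V/def2-TZVP//B3LYP-D3(BJ)/def2-SVP, the gas phase, with a barrier measured from the minimum at the reactant end of the path. Energy of the whole step first: the computed result is a reaction energy that comes to -63.0 kcal/mol in electronic energy between the minima at the two ends of the path at ωB97M-V/def2-TZVP//B3LYP-D3(BJ)/def2-SVP in the gas phase. Next comes the climb to the saddle point. On the geometries optimised at B3LYP-D3(BJ)/def2-SVP, the saddle point's and those of the minima on both sides, the barrier in electronic energy above the minimum at the reactant end of the path in the gas phase comes to 1.5 kcal/mol at B3LYP-D3(BJ)/def2-SVP, 2.9 kcal/mol at PBE0-D3(BJ)/def2-SVP, 2.5 kcal/mol at PBE0-D3(BJ)/def2-TZVP, 3.1 kcal/mol at ωB97X-D/def2-SVP and 2.5 kcal/mol at ωB97M-V/def2-TZVP. The blind forecast of 10.0 kcal/mol for the barrier in electronic energy above the minimum at the reactant end of the path at ωB97M-V/def2-TZVP//B3LYP-D3(BJ)/def2-SVP in the gas phase turned out 7.5 kcal/mol too high.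

On to the geometry. The optimised reactant holds the bridge with a C10-N4 distance of 1.52 Å at the reactant end of the path and an N5-C6 distance of 1.52 Å. The saddle point has a C10-N4 distance of 1.69 Å at the transition state. The forecast of 2.05 Å for C10-N4 turned out 0.36 Å too long. For the second breaking bond, the optimised structure has an N5-C6 distance of 1.69 Å. The forecast of 1.95 Å for N5-C6 turned out 0.26 Å too long. Side by side, C10-N4 at the transition state, 1.69 Å, and N5-C6, 1.69 Å, are about the same.

How far have the bonds come? By bond order is meant the Wiberg bond order in the IAO basis, by charge the IAO charge, at B3LYP-D3(BJ)/def2-SVP. The bond order of C10-N4 at the transition state, 0.69, and that of N5-C6, 0.71, are about the same. The departing bridge shows a bond order of 2.19 for N4-N5 at the transition state. Two of the drawn double bonds in the ring show a bond order of 1.82 for N7-N2 and a bond order of 1.71 for C8-C3. Along the way, the path has a single stage, and along the path C10-N4 and N5-C6 change together. At the transition state, C10-N4 and N5-C6 are about equally far along. In numbers, C10-N4 has made 24% of its change in bond order at the transition state, and N5-C6 has made 23% of its change in bond order. For the pair, the two breaking bonds have made 24% of their change in bond order on average. On the position of the saddle point along the path, the blind forecast that the transition state would be early holds: the saddle point is early.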